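What did the forecaster have to work with, and what was kept from it? It had the two drawn molecules, the list of bonds that change, the level and the medium. It had no energy, no length and no bond order from any calculation.

The structures come first. In the naming used from now on, partner A is `[CH2:8]=[CH:3]/[CH:2]=[CH:5]/Cl`, which bears C2, C3, C5 and C8, and partner B is `C[C:9]1=[CH:6]CCC1=O`, which bears C6 and C9. The whole change is `Cl/[CH:5]=[CH:2]/[CH:3]=[CH2:8].C[C:9]1=[CH:6]CCC1=O>>C[C@:9]12C(=O)CC[C@H:6]1[CH2:8][CH:3]=[CH:2][C@@H:5]2Cl`. Two bonds form, C8-C6 and C5-C9. The reacting atoms make a ring of six atoms at the transition state, and the arrangement is exo. C5 bears the chlorine. C9 bears a methyl group and stands next to the carbonyl carbon, while C6 is the other end of the ring double bond.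

From these groups the forecaster reasoned toward two unequal bonds. It reasoned that a carbon with a methyl group and a carbon with a chlorine would be hard to bring together. It thought that C6 should be the position of the conjugated ketone that takes up electrons from the end of the chain. The forecaster concluded that both effects would push the same way, so that C8-C6 should be the tighter contact and C5-C9 the more stretched one. On the barrier, the forecaster judged that the ketone would help the ring double bond only mildly, that the methyl group would take back part of that help, and that the chlorine would add next to nothing. The forecaster argued that one advanced bond and one lagging bond should place the transition state, overall, in the middle of the path.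

What has to be known first is the geometry at the saddle point. The optimised structure has C8-C6 at 2.06 Å at the transition state. For this contact, the forecast of 2.12 Å for C8-C6 was 0.06 Å too long, which counts as a hit. The other new bond appears as C5-C9 at 2.49 Å. The forecast of 2.60 Å for C5-C9 was 0.11 Å too long, which counts as a hit. For scale, the product shows C8-C6 at 1.54 Å at the product end of the path and C5-C9 at 1.56 Å.

How high is the climb? A convention is needed before any energy can be read: energies are given in electronic energy at ωB97M-V/def2-TZVP//B3LYP-D3(BJ)/def2-SVP in the gas phase, unless something else is named, and a barrier is counted from the separated molecules. How does the answer depend on the method? On that point, with the saddle point and the minima on both sides kept as optimised at B3LYP-D3(BJ)/def2-SVP, the barrier in electronic energy above the separated molecules in the gas phase comes to 14.8 kcal/mol at B3LYP-D3(BJ)/def2-SVP, 28.4 kcal/mol at B3LYP/6-31G(d), 19.4 kcal/mol at ωB97X-D/def2-SVP, 23.7 kcal/mol at ωB97X-D/def2-TZVP and 22.3 kcal/mol at ωB97M-V/def2-TZVP. What goes into the value at the level of the geometry? Here the 20.3 kcal/mol of electronic energy to distort partner A, the 13.5 kcal/mol of electronic energy to distort partner B and the electronic interaction energy of -19.0 kcal/mol between them add up to the barrier of 14.8 kcal/mol in electronic energy above the separated molecules at B3LYP-D3(BJ)/def2-SVP in the gas phase. Does a surrounding medium change it? In the calculation, going from the gas phase to the SMD (solvation model based on density) continuum model of toluene at B3LYP-D3(BJ)/def2-SVP, in electronic energy, moves the barrier, counted from the separated molecules, by 0.9 kcal/mol, which counts as about the same. The reference value is a 22.3 kcal/mol barrier in electronic energy above the separated molecules at ωB97M-V/def2-TZVP//B3LYP-D3(BJ)/def2-SVP in the gas phase. As to that height, the blind forecast of 24.0 kcal/mol for the barrier in electronic energy above the separated molecules at ωB97M-V/def2-TZVP//B3LYP-D3(BJ)/def2-SVP in the gas phase was 1.7 kcal/mol too high, which counts as a hit. The other side of the path lies at a reaction energy of -38.1 kcal/mol in electronic energy between the separate, relaxed molecules of the two sides at ωB97M-V/def2-TZVP//B3LYP-D3(BJ)/def2-SVP in the gas phase.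

How far along do the bonds stand at the saddle point? Lengths alone leave that open, and a measure of bonding is needed: the charges are IAO charges and the bond orders are of Wiberg's kind, in the IAO basis, at B3LYP-D3(BJ)/def2-SVP. By this measure, C8-C6 stands at 47% of its change in bond order at the transition state, and C5-C9 stands at 25% of its change in bond order. Over both, the two forming bonds have made 36% of their change in bond order on average. On where the saddle point lies along the path, the blind forecast that the transition state would be central does not hold: this is an early transition state.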